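The groups around the reacting atoms can be read straight off the drawing: `CC(C)Cc1cc[c:3]([C:4](=O)[N:5]=[N+:7]=[N-:2])cc1>>CC(C)Cc1cc[c:3]([N:5]=[C:4]=O)cc1.[N:7]#[N:2]`. As drawn, from left to right, this step is a Curtius rearrangement.

The left side is one molecule, `CC(C)Cc1cc[c:3]([C:4](=O)[N:5]=[N+:7]=[N-:2])cc1`. Its core is a benzene ring of six carbons. One of those carbons, C3, carries C4, a carbonyl carbon with a doubly bonded oxygen. C4 also bears a chain of three nitrogens, the azide group: N5 is attached to C4, N7 stands in the middle with a formal plus charge, and N2 sits at the end with a formal minus charge. Across the ring from C3 stands an isobutyl group, a methylene joined to a carbon with two methyl groups. None of its bonds changes, and the four remaining ring carbons each carry a hydrogen and take no part in the change as drawn. The right side is two molecules, `CC(C)Cc1ccc(N=C=O)cc1` and `N#N`.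

Between the two sides, C3-C4 breaks and C3-N5 forms as a new bond. N5-N7 breaks as well, which parts the chain of nitrogens between N5 and N7. C4-N5 rises to a double bond. N7-N2 rises to a triple bond, and these two atoms leave as a free molecule of dinitrogen. The new group on the ring is an isocyanate: C3 now bears N5, and C4 holds double bonds to N5 and to its oxygen, with neither atom carrying a formal charge.

Geometries from B3LYP-D3(BJ)/def2-SVP; on them electronic energies in the gas phase, barriers from the reactant at its lowest located minimum. At B3LYP-D3(BJ)/def2-SVP this step's barrier is 41.0 kcal/mol, at ωB97M-V/def2-TZVP 32.1 kcal/mol: a move by -8.9 kcal/mol. Over 203 steps of the class, computed alike, that change has a median of -8.0 kcal/mol; its middle eight tenths run from -9.1 kcal/mol to -7.2 kcal/mol: this step lies inside that span. Add the class's median to a barrier at B3LYP-D3(BJ)/def2-SVP: in eight of ten or more of these steps the sum lay within 1.1 kcal/mol of the barrier at ωB97M-V/def2-TZVP; on a next step of the class allow for as much. On this step itself 41.0 kcal/mol with the median added gives 33.0 kcal/mol, 0.9 kcal/mol from the 32.1 kcal/mol at ωB97M-V/def2-TZVP: within that allowance.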